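`C[Si:4](C)(c1ccc(Br)cc1)[CH2:7][C:6]#[N:5]`

Let us start with what is on the board. Si4 carries two methyl groups and a para-bromophenyl ring, and its fourth bond goes to the methylene carbon C7. C7 is joined to C6, the carbon of the cyano group, and that group ends in the nitrogen N5. Here is the step as drawn: `C[Si:4](C)(c1ccc(Br)cc1)[CH2:7][C:6]#[N:5]>>C[Si:4](C)(c1ccc(Br)cc1)[N:5]=[C:6]=[CH2:7]`.

The step drawn here, read from left to right, is a 1,3 shift of silicon from carbon to nitrogen in alpha-silyl nitriles.

Si4-N5 forms and Si4-C7 breaks. C7-C6 rises to a double bond, and on the right C6-N5 is drawn as a double bond too, so C6 stands between two double bonds.

We begin with what a forecaster expected from the drawing alone. One would expect silicon to expand its coordination readily. The forecaster reasoned that the nitrogen lone pair could begin bonding to Si4 while Si4-C7 would still be largely intact. It reasoned that a carbon next to the cyano group could tolerate developing negative charge, and mistakenly took this to mean that cleavage of Si4-C7 could lag, though such tolerance makes that cleavage easier. On the forecaster's reasoning, Si4-N5 should then run ahead of Si4-C7. The forecaster thought the right-hand structure would be somewhat less stable than the left-hand one, and it reasoned that this would push the transition state toward the product side. A late transition state would be the result. One would expect a single passage over one barrier with no intermediate on the way. The forecaster reasoned that bending a nearly linear nitrile toward silicon would make the step slow.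

Now we walk the path, with two conventions written up in the corner of the board. The level is B3LYP-D3(BJ)/def2-SVP in the gas phase, the energies are given in electronic energy and a barrier is counted from the minimum at the reactant end of the path, unless something else is named. By bond order is meant the Wiberg bond order in the IAO basis.

We keep our eyes on Si4 and its two neighbours, N5 and C7: at 2% of the stretch of the path in which the bonds change, the electronic energy at B3LYP-D3(BJ)/def2-SVP in the gas phase is 20.1 kcal/mol above the minimum at the reactant end of the path, with Si4-N5 at 2.89 Å (bond order 0.03), Si4-C7 at 1.98 Å (0.71).

Where does the transition state lie? The transition state lies at 41% of the stretch of the path in which the bonds change. Back to Si4-N5 and Si4-C7: at 41% of the stretch of the path in which the bonds change, the electronic energy at B3LYP-D3(BJ)/def2-SVP in the gas phase is 54.8 kcal/mol above the minimum at the reactant end of the path, with Si4-N5 at 2.28 Å (bond order 0.21), Si4-C7 at 2.50 Å (0.21).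

The climb to this point comes out as a barrier that comes to 52.5 kcal/mol in electronic energy above the minimum at the reactant end of the path at ωB97M-V/def2-TZVP//B3LYP-D3(BJ)/def2-SVP in the gas phase. Beside it stands a barrier that comes to 54.8 kcal/mol in electronic energy above the minimum at the reactant end of the path at B3LYP-D3(BJ)/def2-SVP in the gas phase. The blind forecast of 36.0 kcal/mol for the barrier in electronic energy above the minimum at the reactant end of the path at B3LYP-D3(BJ)/def2-SVP in the gas phase turned out 18.8 kcal/mol too low.

And do the two bonds to silicon change together or one after the other? The blind forecast that Si4-N5 would change before Si4-C7 along the path does not hold: along the path Si4-C7 changes before Si4-N5. Reading each bond to silicon on its own, Si4-C7 reaches half of its change at 29% of the stretch of the path in which the bonds change, and Si4-N5 reaches half of its change at 53% of that stretch.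

On the character of the transition state, the blind forecast that the transition state would be late does not hold: judged by how far the bond changes have come at the transition state, 50% on average (under 40% early, over 60% late), the transition state is central; the per cent of the stretch says where it lies on the way, which is another measure. The blind forecast that the path would run in one stage holds: the path runs in one stage.

The point at 41% of the stretch of the path in which the bonds change is not the path's end: its energy stands 47.1 kcal/mol above the minimum at the product end of the path. The step carries a 7.7 kcal/mol reaction energy in electronic energy between the minima at the two ends of the path at B3LYP-D3(BJ)/def2-SVP in the gas phase.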